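Begin with the ring in which the bonds change: at the saddle point of `C[C:8](=[CH2:4])[CH:1]=[O:7].C1[CH:5]=[CH:6]1>>C[C:8]1=[CH:1][O:7][C@H:6]2C[C@H:5]2[CH2:4]1` the reacting atoms form a ring of six, and the shape is exo. Which atoms are they? Going round, they are C4, C8, C1, O7, C6 and C5.

Where does each one start? C4, C8, C1 and O7 are a chain in `[CH2:4]=[C:8](C)[CH:1]=[O:7]`. C4 is the methylene end, doubly bonded to C8; C8 carries the methyl group; C1 is the aldehyde carbon; and O7 is the carbonyl oxygen. C5 and C6 are the two doubly bonded carbons of `C1=CC1`, a three-membered ring closed by one methylene carbon.

Now look at the product, `C[C:8]1=[CH:1][O:7][C@H:6]2C[C@H:5]2[CH2:4]1`. What must change to reach it? Two bonds form between the partners. C4-C5 forms, joining the methylene end of the chain to one ring carbon. O7-C6 forms, joining the oxygen to the other ring carbon, so O7 ends up bonded to two carbons, C1 and C6.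

And what becomes of the old double bonds? C5-C6 drops to a single bond and stays in the three-membered ring. C4-C8 drops to a single bond. C1-O7 drops to a single bond, so the carbonyl group is gone. C8-C1 rises to a double bond, the one double bond in the product, with the methyl group on C8 and O7 on C1.

Count the rings as drawn in the product. C4, C8, C1, O7, C6 and C5 make a six-membered ring, and it shares C5-C6 with the three-membered ring. The methyl group and the methylene carbon of the three-membered ring take part in none of these changes. C5 and C6 each keep their hydrogen and are stereocentres in the product.

What does this reorganisation cost?

Each number in a solvent rests on single points at the gas-phase geometries, in electronic energy at B3LYP-D3(BJ)/def2-SVP, and is set against the gas phase; the barrier is counted from the complex of the two partners; up to 0.5 kcal/mol counts as about the same.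

The calculation finds a barrier of 13.8 kcal/mol in the gas phase for this step.

The conductor-like model raises the barrier by 0.9 kcal/mol in acetonitrile and raises it by 0.5 kcal/mol in toluene: the second counts as about the same as in the gas phase.

SMD raises the barrier by 1.0 kcal/mol in acetonitrile and raises it by 0.6 kcal/mol in toluene.

Which of the two continuum models is used, the conductor-like one or SMD, moves the barrier by no more than 0.5 kcal/mol for either solvent.

By charge is meant the IAO charge.

As drawn, the labelled atoms are C4, C8, C1 and O7 of the open-chain partner and C5 and C6 of the ring partner; at them C4-C5 and O7-C6 form, C8-C1 rises to a double bond, and C4-C8, C1-O7 and C5-C6 drop to single bonds.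

The labelled atoms bear 0.13 e less charge, whatever its sign, at the transition state than at the reactant end of the path.

Take 100 steps computed alike whose labelled atoms bear over 0.10 e less charge, signs aside, at the transition state: acetonitrile in the conductor-like model lowers the barrier in 31 of them, leaves it about the same in 36 and raises it in 33; this step is among the 33 with the higher barrier; in SMD acetonitrile raises this step's barrier.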